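`[H]/N=[C:4](\[NH:3]O)[NH:6][CH:5]=C`

Four atoms, N3, C4, N6 and C5, make up the ring at the saddle point of the step `[H]/N=[C:4](\[NH:3]O)[NH:6][CH:5]=C>>C=[CH:5][NH:3]O.N=[C:4]=[NH:6]`. The class of this step gathers steps that start from one molecule, drawn from a public data set and recomputed at one level, in each of which, as here, a carbon-nitrogen bond forms, two carbon-nitrogen bonds break and a carbon-nitrogen single bond becomes a double bond. Membership goes by the changing bonds and by which of them share an atom, not by what else the molecule bears; the largest member has 10 non-hydrogen atoms.

The reactant `[H]/N=[C:4](\[NH:3]O)[NH:6][CH:5]=C` is a guanidine: C4 is bonded to three nitrogen atoms. One of these is an unlabelled imine nitrogen, joined to C4 by a double bond and bearing one hydrogen. N3 bears a hydroxy group and one hydrogen, and N3-C4 is its one bond to carbon. N6 bears one hydrogen and links C4 to C5. C5 is the substituted carbon of a vinyl group: it bears one hydrogen and is joined by a double bond to a terminal methylene carbon. N3 and C5 are not bonded in the reactant, and C4 and N6 stand between them. Two bonds break, N3-C4 and N6-C5, and N3-C5 forms. N6-C4 rises to a double bond. One molecule gives two. In `C=[CH:5][NH:3]O`, the new bond gives N3 a vinyl group beside its hydroxy group and hydrogen, and C5 is bonded to N3 in place of N6. In `N=[C:4]=[NH:6]`, C4 bears two double bonds, one to N6 and one to the unlabelled nitrogen, and each of these nitrogen atoms bears one hydrogen.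

The two barriers are taken from the minimum at the reactant end of the path; one level serves throughout, B3LYP-D3(BJ)/def2-SVP, for geometries and harmonic frequencies too; free energies are for an ideal gas at 1 atm, 298.15 K; in this class one molecule passes through the saddle point. To the electronic barrier are added the changes in zero-point energy and thermal enthalpy and the entropy term, which is minus the temperature times the change in entropy. A correction of -2.4 kcal/mol leads from this step's barrier of 75.5 kcal/mol in electronic energy to 73.1 kcal/mol in free energy. 156 of this class's steps give a median correction of -1.9 kcal/mol; their middle four fifths span -3.6 kcal/mol to -0.6 kcal/mol; the step told here lies inside that range. Taking 1.9 kcal/mol off the electronic barrier of each of these steps gave the one in free energy to within 1.7 kcal/mol in at least four cases in five: the margin to keep. Applied here the rule yields 73.6 kcal/mol, the calculation 73.1 kcal/mol; that leaves 0.5 kcal/mol, which is inside the margin.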